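The forecaster pictured one cyclic rearrangement on seeing the structures. Let us write them on the board: `O=[C:2]([OH:3])[CH3:1].C#[C:5][C:7](C)=O>>O=[C:2]=[CH2:1].C#[CH:5].C[C:7](=O)[OH:3]`. Partner A is `CC(=O)O`, which bears C1, C2, O3 and H1, and partner B is `C#[C:5][C:7](C)=O`, which bears C5 and C7. We begin with what is drawn. H1 sits on the methyl carbon C1 of partner A, next to the carboxyl carbon C2, and O3 is the hydroxyl oxygen on C2. In partner B the ketone carbon C7 carries the alkyne carbon C5. Reading the labels from left to right, we see H1-C5 and O3-C7 form, while C1-H1, C2-O3 and C7-C5 break. C1-C2 rises to a double bond.

The forecaster reasoned that C1 has only the neighbouring carboxyl group to activate it. Cleaving C1-H1 should therefore carry a large energy demand. The forecaster argued that C7-C5 would have to break with little stabilisation of the departing fragment. It reasoned that a cumulene on the product side should make the step markedly uphill, and that the transition state should therefore resemble the products. The forecaster expected five bonds changing at once to make the barrier costly. It thought the electrophilic carbon C7 would help O3-C7 form relatively early, so that this bond should be fairly short at the saddle point. C1-H1 should by then be stretched substantially. The forecaster concluded that the transition state would be late.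

Let us go to the height of the saddle point. The level is ωB97M-V/def2-TZVP//B3LYP-D3(BJ)/def2-SVP in the gas phase and the energies are given in electronic energy, unless something else is named; a barrier is counted from the complex of the two partners. In the calculation, on the geometries optimised at B3LYP-D3(BJ)/def2-SVP, the saddle point's and those of the minima on both sides, the barrier in electronic energy above the complex of the two partners in the gas phase comes to 86.0 kcal/mol at B3LYP-D3(BJ)/def2-SVP, 91.1 kcal/mol at M06-2X/def2-TZVP and 91.4 kcal/mol at ωB97M-V/def2-TZVP. The blind forecast of 55.0 kcal/mol for the barrier in electronic energy above the complex of the two partners at ωB97M-V/def2-TZVP//B3LYP-D3(BJ)/def2-SVP in the gas phase lies 36.4 kcal/mol under the calculated value.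

What does the climb ask of each partner? The electronic distortion energy of partner A at B3LYP-D3(BJ)/def2-SVP in the gas phase, 87.9 kcal/mol, is larger than that of partner B, 65.5 kcal/mol. Against that distortion the calculation has an electronic interaction energy of -73.9 kcal/mol between the two distorted partners at the transition state at B3LYP-D3(BJ)/def2-SVP in the gas phase.

Now we turn to the geometry, and we take the bond that holds the moving hydrogen. The optimised structures have C1-H1 measuring 1.10 Å at the reactant end of the path and C1-H1 measuring 1.83 Å at the transition state. The forecast of 1.45 Å for C1-H1 is 0.38 Å shorter than the calculated value.

For the new carbon-oxygen bond we read O3-C7 measuring 1.35 Å at the product end of the path and O3-C7 measuring 2.00 Å at the transition state. The forecast of 1.75 Å for O3-C7 is 0.25 Å shorter than the calculated value.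

Three bonds are left on the board. The saddle point has H1-C5 measuring 1.16 Å, C2-O3 measuring 1.49 Å and C7-C5 measuring 2.18 Å.

How far has each bond come? By bond order is meant the Wiberg bond order in the IAO basis, by charge the IAO charge, at B3LYP-D3(BJ)/def2-SVP. On the hydrogen's path, C1-H1 has made 84% of its change in bond order at the transition state, and H1-C5 has made 79% of its change in bond order. Around the heavy atoms, C7-C5 has made 75% of its change in bond order, and O3-C7 has made 27% of its change in bond order. C2-O3 has made 28% of its change in bond order. The carbon-carbon bond of partner A carries a bond order of 1.35 for C1-C2.

We look next at what passes between the two molecules. Here partner B has given up 0.21 e of charge at the transition state, and partner A has taken up 0.21 e of charge at the transition state. As for the frontier orbitals, the gap from the HOMO of partner B to the LUMO of partner A at B3LYP-D3(BJ)/def2-SVP, 7.6 eV, is larger than the gap from the HOMO of partner A to the LUMO of partner B at B3LYP-D3(BJ)/def2-SVP, 5.7 eV.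

We can now step back from the individual bonds. The several forming and breaking bonds have made 59% of their change in bond order on average at the transition state, and the calculation reports a synchronicity of 0.74 at the transition state.

Last comes the look of the saddle point. The blind forecast that the transition state would be late does not hold: this is a central transition state.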